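In `COC(=O)[C:2]1=[CH:7][C@@H:6]2[C@@H](CO)[C@H](C)[C@H:4]1[O:3][C:1]2=O>>COC(=O)[C:2]1=[CH:4][C@@H](C)[C@H](CO)[CH:6]=[CH:7]1.O=[C:1]=[O:3]`, the bonds to be broken are C6-C1 and C4-O3, and those to be made are double bonds between atoms already joined. As drawn, from left to right, this step is a retro-Diels-Alder loss of carbon dioxide from the bicyclic adduct of a 2-pyrone and an alkene.

The reactant is a bicyclic lactone with a six-membered carbon ring: C2, C7, C6, a carbon bearing a hydroxymethyl group, a carbon bearing a methyl group, and C4. C2 and C7 share the one carbon-carbon double bond of the molecule. C2 carries the methyl ester group, and C7 carries one hydrogen. A bridge of two atoms, O3 and C1, spans the ring from C4 to C6, and C1 bears a carbonyl oxygen. C4 carries one hydrogen and is bonded to O3, to C2 and to the carbon with the methyl group. C6 also carries one hydrogen and is bonded to C1, to C7 and to the carbon with the hydroxymethyl group.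

The bridge leaves as carbon dioxide, in which O3-C1 rises to a double bond. The six-membered ring that remains is a conjugated diene: C6-C7 rises to a double bond, C2-C4 rises to a double bond, and C7-C2 drops to a single bond. Each of C4 and C6 now has a hydrogen as its sole substituent outside the ring.

The class here is one where one molecule passes through the saddle point; the barriers stand above the reactant at its lowest located minimum, and B3LYP-D3(BJ)/def2-SVP, gas phase, supplied energies, geometries and harmonic frequencies. The zero-point energy is the vibrational energy left at absolute zero; the saddle point's share less the starting point's is added to the electronic barrier. With zero-point energy the barrier of this step reads 29.7 kcal/mol, in electronic energy 32.1 kcal/mol: they differ by the correction, -2.4 kcal/mol. Four in five of 413 counted steps of the class show a correction from -2.7 kcal/mol to -2.4 kcal/mol, median -2.6 kcal/mol; this step's correction lies at the upper end of that range. The class's lesson for a further step: electronic barrier less 2.6 kcal/mol for the barrier with zero-point energy; a margin of 0.2 kcal/mol covered at least four in five counted steps. Here: 29.5 kcal/mol with the median correction, 29.7 kcal/mol by the calculation: 0.2 kcal/mol apart, inside the margin.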